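The drawn reaction, `C/[N+:9]([O-:8])=[CH:4]/c1ccc(Cl)cc1.FC(F)(F)[C:2]#[CH:7]>>C[N:9]1[O:8][C:2](C(F)(F)F)=[CH:7][C@@H:4]1c1ccc(Cl)cc1`, is read at its reacting atoms. In the nitrone, C4 carries one hydrogen and a phenyl ring with a chlorine para to the point of attachment, and it is double-bonded to N9. N9 carries a methyl group and the formal positive charge. It is also bonded to O8, which carries the formal negative charge and no further group. The reacting part of this molecule is thus the chain of C4, N9 and O8, with the aryl group on the carbon end and the oxygen end bare. In the alkyne, C2 and C7 are joined by a triple bond. C2 carries the trifluoromethyl group, and C7 is the terminal carbon with its one hydrogen.

The step drawn here, read from left to right, is a 1,3-dipolar cycloaddition of a nitrone to an alkyne.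

Two bonds form, and each joins an end of the nitrone chain to one alkyne carbon. C4-C7 is the new bond from the aryl-bearing carbon to the hydrogen-bearing alkyne carbon. O8-C2 is the new bond from the oxygen to the carbon that bears the trifluoromethyl group. C4-N9 drops to a single bond. C7-C2 is drawn as a triple bond in the alkyne and as a double bond in the product. N9-O8 is drawn as a single bond on both sides, and the two formal charges on its atoms are gone from the product. The drawn product is a five-membered ring that runs through N9, O8, C2, C7 and C4 and closes back on N9. In that ring, C2 keeps the trifluoromethyl group and stands between O8 and C7. C7 keeps its hydrogen and stands between C2 and C4. C4 carries four different neighbours: its hydrogen, the aryl group, N9 and C7, and it is drawn with a defined configuration. N9 keeps its methyl group. No hydrogen moves, and every atom of the two molecules is found in the product.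

A bond's progress is the share made of its change in Wiberg bond order from end to end of the path; the energies, electronic, in the gas phase, at B3LYP-D3(BJ)/def2-SVP, count from the complex of the two partners. This step's barrier is 14.2 kcal/mol and its reaction energy -39.7 kcal/mol. The saddle point in numbers: C4-C7 2.22 Å (bond order 0.33) and O8-C2 2.03 Å (bond order 0.34). The 223 steps of its class, computed alike, have a median of 31% for how far the two forming bonds have come at the saddle point, and eight of ten lie between 28% and 33%; here it is 32% on the mean: this step lies at the upper edge of that span, within a point of its end. Of these steps the half with a reaction energy of -43.3 kcal/mol or under has its saddle points at a median of 29%, the other half at 32%: in this class the bonds have come less far at the saddle points of the more downhill steps; this step is of the less downhill half. Its class beside two others computed alike, in the order of their median reaction energies; each gives that median and the median of how far the bonds have come at the saddle points: this step's class, 223 steps: -43.3 kcal/mol, 31%; a loss of carbon dioxide from a beta-lactone ([2+2] cycloreversion to an alkene), 142 steps: -14.7 kcal/mol, 59%; an azide-tetrazole ring closure, 382 steps: +0.9 kcal/mol, 36%. Within 3 points of the median of this step's class: there lie eight of ten or more of its steps, and so much a next step of the class has to allow for; less far the more downhill that next step is. At the more reliable ωB97M-V/def2-TZVP the median reaction energy for the azide-tetrazole ring closure would be about -5 kcal/mol in place of +0.9 kcal/mol, so over half of the steps counted for it are downhill, not uphill.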